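Let us begin with what the forecaster can see and what it cannot: it has the drawn structures, the bonds that change, the level, the medium and the question, and it has no number of the calculation. On the board we draw `C1C[N+:7]([O-:4])=[CH:5]C1.C[C:9]#[C:3]c1ccccn1>>C[C:9]1=[C:3](c2ccccn2)[C@H:5]2CCC[N:7]2[O:4]1`.

The step drawn here, read from left to right, is a 1,3-dipolar cycloaddition of a nitrone to an alkyne.

Let us put names on the two molecules: partner A is `[O-:4][N+:7]1=[CH:5]CCC1`, which bears O4, C5 and N7, and partner B is `C[C:9]#[C:3]c1ccccn1`, which bears C3 and C9. Reading the drawing, C3 bears the pyridyl ring and C9 bears the methyl group. C5 is the ring carbon double-bonded to N7, and N7 also bears O4. Two bonds form, C5-C3 and O4-C9. C5-N7 drops to a single bond, and the triple bond between C3 and C9 is drawn double in the product. The product has a new ring of five atoms, fused to the ring that partner A brings.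

Now we follow the forecaster's reasoning. The forecaster reasoned that the pyridyl ring would conjugate with the triple bond and lower its acceptor orbital. It reasoned, mistakenly on both counts, that this orbital should have its largest coefficient on C3 and that the donor orbital of the nitrone should be largest on C5: the pyridyl ring makes the acceptor orbital larger on C9 than on C3, and a nitrone's donor orbital is largest on the oxygen, O4. From its mistaken premises the forecaster inferred that the distance for C5-C3 at the transition state should be the shorter of the two forming distances. The forecaster thought that a compact and preorganized cyclic nitrone should be a ready partner. It thought that an alkyne should be stiffer than an alkene, and it guessed a figure for the barrier from these two points. The forecaster reasoned that two new sigma bonds should make the step strongly exothermic. Such a step should reach its transition state with the new bonds still long, so it expected an early transition state.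

We turn to the calculation and stand at the saddle point, beginning with the new carbon-carbon bond. The optimised structure has C5-C3 at 2.26 Å at the transition state. The forecast of 2.20 Å for C5-C3 is 0.06 Å shorter than the calculated value and counts as a hit. Beside it we write C5-C3 at 1.51 Å at the product end of the path.

The bond from oxygen to carbon comes next, with O4-C9 at 2.00 Å at the transition state. The forecast of 2.35 Å for O4-C9 is 0.35 Å longer than the calculated value. The guess that C5-C3 would be the shorter forming distance does not hold: O4-C9 is the shorter at the transition state. The board then gets O4-C9 at 1.35 Å at the product end of the path.

For the next questions we take one more convention: charges are IAO charges and bond orders are Wiberg bond orders in the IAO basis, at B3LYP-D3(BJ)/def2-SVP. Let us look at the charge between the two molecules. Partner A has given up 0.09 e of charge at the transition state, and partner B has taken up 0.09 e of charge at the transition state. On O4 we write a charge of -0.52 e on O4 at the reactant end of the path and a charge of -0.42 e on O4 at the transition state. On C5 we write a charge of -0.11 e on C5 at the reactant end of the path and a charge of -0.02 e on C5 at the transition state.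

Inside the partners we read a C5-N7 bond order of 1.39, a C3-C9 bond order of 2.34 and an O4-N7 bond order of 1.21. Between the partners stand a C5-C3 bond order of 0.30 and an O4-C9 bond order of 0.37. C5-C3 stands at 30% of its change in bond order, and O4-C9 stands at 33% of its change in bond order. The two forming bonds have made 31% of their change in bond order on average, with a synchronicity of 0.95 at the transition state. The blind forecast that the transition state would be early holds: the saddle point is early.

What remains on the board is energy, and we need the convention for it. Unless something else is named, barriers are counted from the separated molecules and given in electronic energy, in the gas phase, at ωB97M-V/def2-TZVP//B3LYP-D3(BJ)/def2-SVP. The whole step comes with a reaction energy of -54.6 kcal/mol between the separate, relaxed molecules of the two sides, in electronic energy at ωB97M-V/def2-TZVP//B3LYP-D3(BJ)/def2-SVP in the gas phase. For the climb itself the calculation gives a barrier of 9.2 kcal/mol above the separated molecules, in electronic energy at ωB97M-V/def2-TZVP//B3LYP-D3(BJ)/def2-SVP in the gas phase. The blind forecast of 15.0 kcal/mol for the barrier in electronic energy above the separated molecules at ωB97M-V/def2-TZVP//B3LYP-D3(BJ)/def2-SVP in the gas phase lies 5.8 kcal/mol over the calculated value.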